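`FC(F)(F)[N:10]1[C:9](c2ccccc2)=[CH:2][C:3](=[O:1])[C:5]1=[O:4]`

What sits around the reacting atoms? N10 carries a trifluoromethyl group and is bonded to C9, which bears a phenyl group, and to the carbonyl carbon C5. C5 is bonded to a second carbonyl carbon, C3, and C3 to C2, which has one hydrogen and a double bond to C9. The ring has five members.

What happens to this ring? The reaction in question is `FC(F)(F)[N:10]1[C:9](c2ccccc2)=[CH:2][C:3](=[O:1])[C:5]1=[O:4]>>FC(F)(F)/[N:10]=[C:9](\c1ccccc1)[CH:2]=[C:3]=[O:1].[C-:5]#[O+:4]`. The step drawn here, read from left to right, is a loss of carbon monoxide from a pyrrole-2,3-dione to an imidoylketene. N10-C5 and C5-C3 break, so C5 leaves with O4 as carbon monoxide. In the drawn product, N10-C9 rises to a double bond, C3-C2 rises to a double bond and C2-C9 drops to a single bond.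

How hard should this be? The forecaster reasoned that the trifluoromethyl group on N10 would make N10-C5 easier to break. It reasoned that the phenyl group on C9 would ease the reorganisation of the electrons at the saddle point. The adjacent carbonyl groups were expected to repel each other, and that repulsion should be relieved on fragmentation. The forecaster reasoned from related cyclic dicarbonyls to a figure for the barrier.

And the energy of the whole step? Two sigma bonds should break while carbon monoxide alone gains its triple bond. The forecaster reasoned that electronic energy would give no credit for releasing a small molecule. The forecaster concluded that the step would be slightly uphill.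

How high is the climb? Barriers are counted from the reactant at its lowest located minimum; unless something else is named they are given in electronic energy, in the gas phase, at ωB97M-V/def2-TZVP//B3LYP-D3(BJ)/def2-SVP. The calculation gives a 33.5 kcal/mol barrier in electronic energy above the reactant at its lowest located minimum at ωB97M-V/def2-TZVP//B3LYP-D3(BJ)/def2-SVP in the gas phase. The blind forecast of 29.0 kcal/mol for the barrier in electronic energy above the reactant at its lowest located minimum at ωB97M-V/def2-TZVP//B3LYP-D3(BJ)/def2-SVP in the gas phase was 4.5 kcal/mol too low.

Does that height depend on the level? Set side by side, the barrier in electronic energy above the reactant at its lowest located minimum in the gas phase, always with the saddle point and the minima on both sides as optimised at B3LYP-D3(BJ)/def2-SVP, comes to 35.7 kcal/mol at B3LYP-D3(BJ)/def2-SVP, 33.0 kcal/mol at M06-2X/6-311+G(d,p), 33.6 kcal/mol at M06-2X/def2-TZVP and 33.5 kcal/mol at ωB97M-V/def2-TZVP. Starting from the geometry's own energy, going from B3LYP-D3(BJ)/def2-SVP to M06-2X/6-311+G(d,p)//B3LYP-D3(BJ)/def2-SVP, in electronic energy in the gas phase, lowers the barrier, counted from the reactant at its lowest located minimum, by 2.7 kcal/mol. Likewise, going from B3LYP-D3(BJ)/def2-SVP to M06-2X/def2-TZVP//B3LYP-D3(BJ)/def2-SVP, in electronic energy in the gas phase, lowers the barrier, counted from the reactant at its lowest located minimum, by 2.1 kcal/mol.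

Where does the step lead? The step has a reaction energy of 26.2 kcal/mol in electronic energy between the minima at the two ends of the path at B3LYP-D3(BJ)/def2-SVP in the gas phase. The path also carries a reaction energy of 16.8 kcal/mol in electronic energy between the minima at the two ends of the path at ωB97M-V/def2-TZVP//B3LYP-D3(BJ)/def2-SVP in the gas phase. The two sides show a reaction energy of 18.8 kcal/mol in electronic energy between the separate, relaxed molecules of the two sides at ωB97M-V/def2-TZVP//B3LYP-D3(BJ)/def2-SVP in the gas phase. The blind forecast of 4.0 kcal/mol for the reaction energy in electronic energy between the separate, relaxed molecules of the two sides at ωB97M-V/def2-TZVP//B3LYP-D3(BJ)/def2-SVP in the gas phase was 14.8 kcal/mol too low.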